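Start with the groups at the reacting atoms, and keep the reaction as drawn in front of you: `c1ccc([C:2]2=[N:7][C@H:4](c3ccccn3)[CH2:6]2)cc1>>c1ccc([C:2](/[N:7]=[CH:4]\c2ccccn2)=[CH2:6])cc1`. The step drawn here, read from left to right, is a four-electron ring opening of a 1-azetine. How large is the ring of the reactant? It has four members, C2, N7, C4 and C6, and C6 is bonded back to C2. What stands on each of them? C2 carries a phenyl group and no hydrogen, and the ring's one double bond joins it to N7. N7 bears nothing beyond its two ring bonds. C4 carries one hydrogen and a pyridine ring, attached through the pyridine carbon next to the pyridine nitrogen, and the drawing marks C4 as a stereocentre. C6 is a plain methylene between C2 and C4.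

Now compare the two sides of the arrow. Which connection is lost? C6 and C4 are bonded on the left and unbonded on the right, so C6-C4 breaks. It is the one bond that breaks, and no atom gains a new neighbour. No hydrogen changes its atom either. What becomes of the three remaining ring bonds? C6-C2 rises to a double bond, and C6 now ends the chain as a terminal methylene, with the phenyl group still on C2. N7-C4 rises to a double bond, and C4 keeps its hydrogen and its pyridine ring, while the stereocentre is gone. C2-N7 drops to a single bond, so N7 links the two double bonds of the open chain.

In this class one molecule passes through the saddle point; level, geometries and harmonic frequencies: B3LYP-D3(BJ)/def2-SVP; an ideal gas, 298.15 K, 1 atm; barriers count from the reactant at its lowest located minimum. From electronic to Gibbs free energy a barrier adds three changes: zero-point energy, thermal enthalpy, and entropy times minus the temperature. A correction of -1.3 kcal/mol leads from 34.7 kcal/mol in electronic energy to 33.4 kcal/mol in free energy. 329 reactions counted for the class: a median correction of -1.6 kcal/mol, four in five between -2.4 kcal/mol and -1.1 kcal/mol; here it lies inside that range. A margin of 0.8 kcal/mol around the electronic barrier less 1.6 kcal/mol took in at least four in five of these reactions: keep it for a further reaction. Here: 33.1 kcal/mol with the median correction, 33.4 kcal/mol by the calculation: 0.3 kcal/mol apart, inside the margin.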